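Which bonds form, which break and which change their order, and between which atoms, in the step `CO[C:1](=O)[C@:7]1(C)[CH:6]=[CH:9][CH:8]=[C:3]1OC(C)C>>CO[C:1](=O)[C@:3]1(OC(C)C)[C:7](C)=[CH:6][CH:9]=[CH:8]1`? On the reacting atoms the structures show three groups: C7 carries the ester group, through its carbonyl carbon C1, and a methyl group, and its ring neighbour C3 carries an isopropoxy group. As drawn, from left to right, this step is a [1,5]-sigmatropic shift of an acyl group around a cyclopentadiene ring.

The reactant `CO[C:1](=O)[C@:7]1(C)[CH:6]=[CH:9][CH:8]=[C:3]1OC(C)C` has a ring of five carbons, in the order C7, C6, C9, C8, C3. C7 is the saturated ring carbon and a stereocentre, with four bonds to carbon: to C6, to C3, to the methyl carbon and to C1. The two ring double bonds lie between C6 and C9 and between C8 and C3. C3 therefore stands in a double bond and bears the oxygen of the isopropoxy group, with no hydrogen, while C6, C9 and C8 each bear one hydrogen. The ester carbon C1 has its carbonyl oxygen and its methoxy group on both sides of the reaction, and its one link to the ring is C1-C7. That bond breaks, and the new bond C1-C3 forms in the same step, so C1 ends up on the ring neighbour of its old carbon. Inside the ring, C7-C6 rises to a double bond and C8-C9 rises to a double bond, while C3-C8 drops to a single bond and C9-C6 drops to a single bond. In the product `CO[C:1](=O)[C@@:3]1(OC(C)C)[CH:8]=[CH:9][CH:6]=[C:7]1C`, C3 is the saturated ring carbon and the stereocentre, bearing both the ester group and the isopropoxy group, and C7 bears the methyl group in a double bond.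

Electronic energies in the gas phase, barriers from the reactant at its lowest located minimum; both levels on geometries from B3LYP-D3(BJ)/def2-SVP. This step's barrier reads 33.8 kcal/mol at B3LYP-D3(BJ)/def2-SVP and 36.0 kcal/mol at ωB97M-V/def2-TZVP, a move by +2.2 kcal/mol. The 136 steps of its class computed alike show +2.2 kcal/mol in the median for that change, eight of ten between 0.0 kcal/mol and +3.3 kcal/mol: this step lies inside that span. In eight of ten or more of these steps the class's median, added to the barrier at B3LYP-D3(BJ)/def2-SVP, gave the barrier at ωB97M-V/def2-TZVP to within 2.2 kcal/mol: on a next step of the class computed alike allow for that much. For this step too the sum came within the allowance: 36.0 kcal/mol, 0.0 kcal/mol from its barrier at ωB97M-V/def2-TZVP; with nothing added the two barriers lie 2.2 kcal/mol apart; this step is itself among the 136 steps counted.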